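How do the barriers of two different ring closures look when I go from the electronic energy all the way to the free energy?

Let us begin with the atoms that carry labels, and that calls for the drawing: `C[C:8](O)=[O:6].N[C:5](O)=[O:1]>>C[C:8]1(O)[O:1][C:5](N)(O)[O:6]1`. Four atoms are labelled here. C8 is the carboxyl carbon of acetic acid, `C[C:8](O)=[O:6]`. It bears a methyl group and a hydroxyl group, and it is joined by a double bond to O6, the carbonyl oxygen. C5 is the corresponding carbon of carbamic acid, `N[C:5](O)=[O:1]`. It bears an amino group and a hydroxyl group, and its double bond goes to O1, again a carbonyl oxygen. Each molecule thus brings one carbon-oxygen double bond, and the labels mark these two double bonds and nothing else. The methyl group, the amino group and the two hydroxyl groups stay on their carbons from the left of the arrow to the right.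

What changes? The labelled carbon of each acid is joined to the carbonyl oxygen of the other acid. C8-O1 forms, and O6-C5 forms. The two double bonds give way in the same step: C8-O6 drops to a single bond, and C5-O1 drops to a single bond. None of the drawn bonds is cut. The product is `C[C:8]1(O)[O:1][C:5](N)(O)[O:6]1`. It holds a ring of four atoms, two carbons and two oxygens in alternation. Going round it one meets C8, O1, C5 and O6. C8 now has four single bonds, to its methyl group, to its hydroxyl group and to both ring oxygens. C5 has four single bonds too, to its amino group, to its hydroxyl group and to both ring oxygens. The ring is new at the end, and both carbonyl groups are gone.

Now the other drawing: `C[C:11](=[C:4](N)N)/[CH:12]=[CH:9]\O>>C[C:11]1=[CH:12][CH:9](O)[C:4]1(N)N`. Here the four labelled atoms are carbons, and they stand in a row within one molecule, `C[C:11](=[C:4](N)N)/[CH:12]=[CH:9]\O`. C4 is one end of the row; it bears two amino groups and is joined to C11 by a double bond. C11 bears a methyl group and is joined to C12 by a single bond. C12 carries one hydrogen and is joined by a double bond to C9. C9 is the other end of the row and carries one hydrogen and a hydroxyl group. The two ends of the row are then joined: C4-C9 forms. C4-C11 drops to a single bond, C9-C12 drops to a single bond, and C11-C12 rises to a double bond. The product is `C[C:11]1=[CH:12][CH:9](O)[C:4]1(N)N`. It holds a ring of four carbons with one double bond in it. C4 still bears its two amino groups, and its new neighbour C9 still bears the hydroxyl group.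

Set side by side, the drawings show where the first reaction and the second reaction are alike. Each ends in a ring of four atoms that was absent at the start. In each, four atoms change their bonds, double bonds become single bonds while new single bonds appear, and every substituent stays on its atom. The drawings show differences too. The ring of the first reaction is built of carbon and oxygen, that of the second reaction of carbon alone. The first reaction closes its ring with two new bonds, the second reaction with one. The product of the first reaction has no double bond left; the product of the second reaction keeps one, moved to the middle of the former row. The substituents differ also, and so does the number of atoms.

One point of the drawings gets a sentence of its own: the first reaction starts from two molecules, the second reaction from one; in neither is a hydrogen among the atoms whose bonds form or break.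

How high is each barrier, kind of energy by kind of energy? The first reaction's barriers are counted from the separated molecules, the second's from the minimum at the reactant end of the path; all stand at ωB97M-V/def2-TZVP on geometries from B3LYP-D3(BJ)/def2-SVP in the gas phase. The frequencies at B3LYP-D3(BJ)/def2-SVP give the zero-point and thermal terms; the temperature is 298.15 K. The barrier of the first reaction, kind by kind, in kcal/mol: 44.0 (electronic energy), 44.9 (with zero-point energy), 43.9 (enthalpy), 58.3 (free energy, harmonic, 1 atm), 56.5 (free energy, low modes after Grimme, 1 M). From electronic energy to free energy, the second reaction's barrier in kcal/mol reads 54.9, 53.1 (zero-point energy added), 52.8 (enthalpy), 53.6 (free energy, harmonic, 1 atm), 53.4 (free energy, low modes after Grimme, 1 M).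

What does the calculation find between enthalpy and free energy? From enthalpy to free energy (harmonic, 1 atm) the first reaction's barrier shifts by +14.4 kcal/mol and the second reaction's by +0.8 kcal/mol; 13.6 kcal/mol lies between the two steps, and the higher one is the first reaction's. How does each of these two steps stand among other computed reactions of its own kind? On the one side, among the 1,302 computed reactions from two molecules the step from enthalpy to free energy has a median of +12.4 kcal/mol and its first and last tenth at +10.4 kcal/mol and +14.0 kcal/mol: the first reaction's, +14.4 kcal/mol, lies above the last. On the other side, +0.8 kcal/mol is the second reaction's step from enthalpy to free energy; the 6,951 computed reactions from one molecule have a median of +0.4 kcal/mol, with the first tenth at -0.7 kcal/mol and the last at +1.7 kcal/mol: it lies between the two tenths.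

The fifth kind of energy also comes with another standard state. Moving the standard state from 1 atm to 1 M lowers the free-energy barrier by 1.9 kcal/mol at 298.15 K (RT ln 24.46) where two molecules become one saddle point, as in the first reaction, and leaves it as it is where one species goes in, as in the second reaction.

Where does all this leave the order of the two barriers? Across the kinds of energy, in electronic energy the second reaction's barrier is the higher by 10.9 kcal/mol; in free energy (low modes after Grimme, 1 M) the first reaction's is, by 3.1 kcal/mol: the order has turned round. And how do other pairs of this kind behave? The step from enthalpy to free energy is the higher for the reaction from two molecules, as in 100 of 100 pairs of this kind. At the saddle point the two partners are one structure: what were free motions of two whole molecules are vibrations of one; that costs entropy, and so free energy at 298.15 K.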